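`CC(=O)[N-:5]/[N+:8](C)=[N:6]/C.C[C:7](CC#N)=[CH2:3]>>CC(=O)[N:5]1[N:8](C)[N:6](C)[C@@:7](C)(CC#N)[CH2:3]1`

`CC(=O)[N-:5]/[N+:8](C)=[N:6]/C.CO[C:7](C)=[CH2:3]>>CO[C@:7]1(C)[N:6](C)[N:8](C)[N:5](C(C)=O)[CH2:3]1`

The two reactions shown share their class: either one, taken from left to right as drawn, is a 1,3-dipolar cycloaddition of an azimine to an alkene.

The two reactions differ in one group, the one on C7: the cyanomethyl member carries a cyanomethyl group on that atom, and the methoxy member carries a methoxy group. The left-hand side of each reaction holds two separate molecules. One is the azimine, the same in both members, with an acetyl group on N5 and a methyl group on each of N8 and N6. The other is an alkene with a methylene end at C3 and a methyl group along with the changed group on C7. The right-hand side of each holds one molecule, with a five-membered ring of N5, N8, N6, C7 and C3. In both members, N6-C7 and N5-C3 are new bonds. N6-N8 drops to a single bond, and C7-C3 drops to a single bond. The formal negative charge on N5 and the formal positive charge on N8 are gone. The changed group stands on C7, an atom whose bonds change, on both sides of each reaction. In the methoxy member its oxygen is bonded to C7. In the cyanomethyl member a methylene carbon is bonded to C7, and the cyano group stands on that carbon, one atom away from C7.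

At neither level is a structure relaxed again: reactants and products stand as optimised at B3LYP-D3(BJ)/def2-SVP; a reaction energy is, for both members, the difference between the separate, relaxed molecules of the two sides, left-hand side subtracted from right-hand side; gas phase and electronic energy are common to the four reaction energies; which member has the lower, that is the more negative, reaction energy is said only for differences above 1.0 kcal/mol.

At B3LYP-D3(BJ)/def2-SVP the reaction energy of the cyanomethyl member is -47.1 kcal/mol and that of the methoxy member -42.1 kcal/mol: a difference of 5.0 kcal/mol, and the cyanomethyl member lies lower.

Taken at ωB97M-V/def2-TZVP, the reaction energy is -48.5 kcal/mol in the cyanomethyl member's case and -44.0 kcal/mol in the methoxy member's, so that the cyanomethyl member lies 4.5 kcal/mol lower.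

Subtracting the cyanomethyl member's reaction energy from the methoxy member's gives the energy of a formal exchange: the methoxy member's reaction forwards, the cyanomethyl member's backwards.

The step from B3LYP-D3(BJ)/def2-SVP to ωB97M-V/def2-TZVP changes the reaction energy of the cyanomethyl member by -1.4 kcal/mol and that of the methoxy member by -1.9 kcal/mol; the difference between the two changes by 0.5 kcal/mol, from +5.0 kcal/mol to +4.5 kcal/mol.

In this class, where 289 pairs of 214 reactions are counted, one reaction energy shifts by 1.4 kcal/mol and a pair's difference by 0.8 kcal/mol (median sizes); in eight pairs out of ten the difference changes by 1.4 kcal/mol at most; for the 224 pairs that can be ranked at B3LYP-D3(BJ)/def2-SVP, the ranking at ωB97M-V/def2-TZVP is the same in 203, reversed in none and too close to call in 21; this pair is part of that count.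

Given a further pair from this class, take the difference at ωB97M-V/def2-TZVP to be its value at B3LYP-D3(BJ)/def2-SVP: within 1.4 kcal/mol of that value eight times out of ten; of the 224 ranked pairs the ranking survives in 203; one reaction energy alone shifts by 1.4 kcal/mol in the median, more than the 0.8 kcal/mol of a difference but short of double; the accuracy of either level is not what these counts test.

For this pair the rule is off by 0.5 kcal/mol, a miss within the 1.4 kcal/mol that covers eight pairs in ten; the cyanomethyl member stays the lower member, at B3LYP-D3(BJ)/def2-SVP and at ωB97M-V/def2-TZVP.

How often such an estimate holds was counted on some computed cases of the class; for further cases it may hold less often.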